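`COC(=O)[N:4]=[N+:7]=[N-:6].FC(F)[C:8]#[CH:9]`

Look at the two molecules before anything else, and start with what sits on the atoms that react. In the azide, N4 carries the ester group, a carbonyl carbon with a methoxy group on it. N7 stands in the middle of the chain of three nitrogens, and N6 is the terminal nitrogen. In the alkyne, C8 carries the difluoromethyl group and C9 carries a hydrogen. Here is the reaction as drawn: `COC(=O)[N:4]=[N+:7]=[N-:6].FC(F)[C:8]#[CH:9]>>COC(=O)[n:4]1[n:7][n:6][c:8](C(F)F)[cH:9]1`.

As drawn, from left to right, this step is a 1,3-dipolar cycloaddition of an azide to an alkyne.

Read the drawing from left to right and you can count what has to happen. Two bonds form, N4-C9 and N6-C8. You can see where each group lands: the difluoromethyl group stands on the ring carbon next to N6, and the hydrogen stays on the ring carbon next to N4. On the right you have one five-membered ring of three nitrogens and two carbons, with the ester group on a ring nitrogen. C9-C8, a triple bond on the left, stands inside that ring on the right, and so does N7-N6.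

Three things stay open for you: where the transition state lies on the path, how high it stands, and how far the bond changes have come there. Before you read any figure, note the terms: here the level is B3LYP-D3(BJ)/def2-SVP in the gas phase, energies are told in electronic energy and a barrier is measured from the complex of the two partners, save where something else is named. Likewise, bond orders are Wiberg bond orders in the IAO basis.

Where does the transition state lie? The transition state comes at 33% of the stretch of the path in which the bonds change. Look at N4-C9 and N6-C8 at that point. Once 33% of the stretch of the path in which the bonds change lies behind, the electronic energy at B3LYP-D3(BJ)/def2-SVP in the gas phase has come to 16.5 kcal/mol above the complex of the two partners; N4-C9 measures 2.17 Å (bond order 0.27), N6-C8 measures 2.20 Å (0.28).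

How high is the barrier, then? The calculation gives a barrier of 16.5 kcal/mol at B3LYP-D3(BJ)/def2-SVP in the gas phase, in electronic energy, above the complex of the two partners. Beside it stands a barrier of 21.9 kcal/mol at ωB97M-V/def2-TZVP//B3LYP-D3(BJ)/def2-SVP in the gas phase, in electronic energy, above the complex of the two partners.

How far have the bond changes come at the transition state? Judged by how far the bond changes have come at the transition state, 22% on average (under 40% early, over 60% late), the transition state is early; the per cent of the stretch says where it lies on the way, which is another measure. Along the path the bonds change in one stage.

And what do N4-C9 and N6-C8 look like further along the path? Once 76% of the stretch of the path in which the bonds change lies behind, the electronic energy at B3LYP-D3(BJ)/def2-SVP in the gas phase has come to 14.3 kcal/mol below the complex of the two partners; N4-C9 measures 1.74 Å (bond order 0.86), N6-C8 measures 1.64 Å (0.94). From the point at 76% of that stretch the energy has 52.6 kcal/mol yet to fall to the minimum at the product end of the path. Across the step, the calculation finds a -66.9 kcal/mol reaction energy at B3LYP-D3(BJ)/def2-SVP in the gas phase, in electronic energy, between the minima at the two ends of the path.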